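Put yourself in the forecaster's seat, with nothing before you but `[H]/N=[C:9](/[O:2][CH:6]=[O:4])[CH2:5]C>>[O+:4]#[C-:6].C[CH3:5].N=[C:9]=[O:2]`. The forecaster thought at once of a fragmentation in which one molecule would fall into three. It reasoned that the formyl group would give up its carbon as carbon monoxide and that the ethyl group would leave as ethane with the formyl hydrogen. The forecaster pictured the remainder as becoming isocyanic acid.

What can you read off the drawing yourself? In the reactant `[H]/N=[C:9](/[O:2][CH:6]=[O:4])[CH2:5]C` the hydrogen H6 sits on the formyl carbon C6, and C6 is tied through O2 to C9, which carries the methylene carbon C5 of the ethyl group. Set the product picture beside it. C5-H6 forms. C6-H6 breaks, C5-C9 breaks and C6-O2 breaks. The reacting atoms H6, C6, O2, C9 and C5 make up a ring of five atoms at the transition state.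

How did the forecaster go on from there? The forecaster judged a ring of five to be an awkward frame for handing over a hydrogen. It reasoned that the receiving carbon would get no help from a neighbouring group, so the shuffling of electrons would be extensive and poorly assisted. The forecaster argued that a carbon-carbon single bond and a formyl carbon-hydrogen bond would have to give in one step with only weak coupling between them, so the barrier should be large. For the geometry, the forecaster expected C6-H6 to be stretched but not yet broken. It expected C6-O2 to be considerably elongated. The transition state as a whole should, in the forecaster's view, be central in its bond changes.

Now to the calculation, and geometry comes before energy. At the saddle point the calculation gives 1.44 Å for C5-H6 and 1.31 Å for C6-H6 and 2.11 Å for C5-C9 and 1.83 Å for C6-O2 at the transition state. Which of the two bonds to the hydrogen is the tighter one? On that, C6-H6 at the transition state, 1.31 Å, is shorter than C5-H6, 1.44 Å.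

Lengths alone do not tell you how much bonding is left, so you need a second measure, and a word on what it means: the bond orders are of Wiberg's kind, in the IAO basis and the charges are IAO charges, at B3LYP-D3(BJ)/def2-SVP on the data set's geometries. For the hydrogen and its old partner the calculation gives a bond order of 0.54 for C6-H6 at the transition state, and for its new partner a bond order of 0.34 for C5-H6. On the bonds between heavy atoms: the bond order of C5-C9 at the transition state, 0.44, and that of C6-O2, 0.44, are about the same. How far has each bond come, as a share of its own change? For the hydrogen transfer, C5-H6 stands at 35% of its change in bond order at the transition state, and C6-H6 stands at 40% of its change in bond order. For the other pair, C5-C9 stands at 56% of its change in bond order, and C6-O2 stands at 59% of its change in bond order. Across the set, on average the four forming and breaking bonds stand at 47% of their change in bond order, and the calculation also gives a synchronicity of 0.86 at the transition state.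

And the charges around the ring? The methylene carbon carries -0.44 e on C5 at the transition state, and the hydrogen next to it shows 0.19 e on H6.

Only now do you ask how high the saddle point stands. A convention comes in here: what follows is electronic energy at B3LYP-D3/TZVP in the gas phase wherever nothing else is named, with each barrier counted from the reactant as the data set optimised it on its own. The energies are the RGD1 data set's own, at B3LYP-D3/TZVP; the set assigned the saddle point to this reaction with a trained classifier and reports no path followed from it at a DFT level; bond orders and charges are ours, at B3LYP-D3(BJ)/def2-SVP on the data set's geometries. With that said, the calculation gives an 80.4 kcal/mol barrier in electronic energy at B3LYP-D3/TZVP in the gas phase (above the reactant as the data set optimised it on its own). What of the two sides against each other? The calculation gives a reaction energy in electronic energy at B3LYP-D3/TZVP in the gas phase (between the molecules of the two sides, each as the data set optimised it on its own) that comes to 1.8 kcal/mol. For the way back, from three molecules to one, it gives a 78.5 kcal/mol reverse barrier in electronic energy at B3LYP-D3/TZVP in the gas phase (above the separate products, each as the data set optimised it on its own).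

That leaves the verdicts, item by item. On the height of the barrier: the blind forecast of 62.0 kcal/mol for the barrier in electronic energy at B3LYP-D3/TZVP in the gas phase (above the reactant as the data set optimised it on its own) came out 18.4 kcal/mol too low. On the formyl carbon-hydrogen bond: the blind forecast of 1.45 Å for C6-H6 at the transition state came out 0.14 Å too long, which counts as a hit. On the carbon-oxygen bond of the formyl ester: the forecast of 1.95 Å for C6-O2 came out 0.12 Å too long, which counts as a hit. On the look of the transition state: the blind forecast that the transition state would be central holds: the transition state is central.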